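In `CN(C)C(=O)[C:10]1=[CH:1][C@@H:3]2[CH:6]=[CH:9][C@H:2]1[C:11](=O)[O:8]2>>O=[C:11]=[O:8].CN(C)C(=O)[c:10]1[cH:2][cH:9][cH:6][cH:3][cH:1]1` the bonds to break are C2-C11 and C3-O8. The step drawn here, read from left to right, is a retro-Diels-Alder loss of carbon dioxide from the bicyclic adduct of a 2-pyrone and an alkyne. As for bonds made, nothing new connects two atoms that were apart: all the gain lies in pairs already joined. The reactant has a six-membered carbocycle, C10, C1, C3, C6, C9 and C2, with drawn double bonds C10-C1 and C6-C9. The bridgeheads C2 and C3 each carry one hydrogen and are spanned by a two-atom bridge: C11, the carbonyl carbon bonded to C2, and O8, the ring oxygen bonded to C3. C10 is bonded to C2 and bears the dimethylamide group; C1 is bonded to C3 and bears a hydrogen. The bridge leaves as carbon dioxide, with O8-C11 rising to a double bond. In the carbocycle, C2-C9, C2-C10, C6-C3 and C3-C1 gain double-bond character, and C9-C6 and C10-C1 become bonds of the new benzene ring, which has the dimethylamide group on C10 and one hydrogen on each of its other five carbons. The geometries come from B3LYP-D3(BJ)/def2-SVP; the barriers, electronic energies in the gas phase, count from the reactant at its lowest located minimum. At M06-2X/def2-TZVP this step's barrier is 20.3 kcal/mol, at ωB97M-V/def2-TZVP 19.2 kcal/mol: a move by -1.1 kcal/mol. That move has a median of -0.4 kcal/mol in its class (357 steps computed alike) and runs from -0.7 kcal/mol to -0.1 kcal/mol in eight of ten: this step lies under the lower end of that span. Take the barrier at M06-2X/def2-TZVP of a next step computed alike and add the median of its class; the barrier at ωB97M-V/def2-TZVP should lie within 0.3 kcal/mol of that: in the class itself that held for eight of ten or more of the steps. This step's own barriers, 20.3 kcal/mol at M06-2X/def2-TZVP and 19.2 kcal/mol at ωB97M-V/def2-TZVP, differ by 1.1 kcal/mol; the class's median added gives a sum of 19.9 kcal/mol, 0.7 kcal/mol away: outside the allowance. The 357 steps counted include this step.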